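What do the drawn structures say before any energy is asked for? In `C[C:6](=[O:2])[O:5][CH2:1][CH2:3]CCl` the ester oxygen O5 carries the methylene carbon C1, and C1 is bonded to C3, which holds H3 and a chloromethyl group. The carbonyl oxygen O2 sits on C6, the same carbon that bears O5 and a methyl group. The products are `CC(=O)O` and `C=CCCl`.

Which bonds have to change to get there? H3-O2 forms. H3-C3 breaks, and C1-O5 breaks as well. C3-C1 rises to a double bond, O5-C6 rises to a double bond, and C6-O2 drops to a single bond. At the saddle point the reacting atoms form a ring of six atoms: C1, C3, H3, O2, C6 and O5.

How high does that saddle point lie, and by which convention is the height counted? Throughout, energies are given in electronic energy at B3LYP-D3(BJ)/def2-SVP in the gas phase, unless something else is named, and a barrier is counted from the reactant at its lowest located minimum. The answer to the first question is a barrier of 48.5 kcal/mol in electronic energy above the reactant at its lowest located minimum at B3LYP-D3(BJ)/def2-SVP in the gas phase. What does the step cost overall? The calculation finds a reaction energy of 22.4 kcal/mol in electronic energy between the separate, relaxed molecules of the two sides at B3LYP-D3(BJ)/def2-SVP in the gas phase.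

How does the barrier read when the optimised structures are kept and the energy is taken anew? A careful reader wants each answer by name. One calculation of this sort returns a barrier of 50.1 kcal/mol in electronic energy above the reactant at its lowest located minimum at PBE0-D3(BJ)/def2-SVP//B3LYP-D3(BJ)/def2-SVP in the gas phase, and going from B3LYP-D3(BJ)/def2-SVP to PBE0-D3(BJ)/def2-SVP//B3LYP-D3(BJ)/def2-SVP, in electronic energy in the gas phase, raises the barrier, counted from the reactant at its lowest located minimum, by 1.6 kcal/mol.

What of the next name in the series? Here the result is a barrier of 54.1 kcal/mol in electronic energy above the reactant at its lowest located minimum at M06-2X/6-311+G(d,p)//B3LYP-D3(BJ)/def2-SVP in the gas phase. As for the shift, going from B3LYP-D3(BJ)/def2-SVP to M06-2X/6-311+G(d,p)//B3LYP-D3(BJ)/def2-SVP, in electronic energy in the gas phase, raises the barrier, counted from the reactant at its lowest located minimum, by 5.6 kcal/mol. The reaction energy is a separate question, answered by a reaction energy of 19.9 kcal/mol in electronic energy between the separate, relaxed molecules of the two sides at M06-2X/6-311+G(d,p)//B3LYP-D3(BJ)/def2-SVP in the gas phase.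

What remains to be asked? For the last name taken up, the computed value is a barrier of 51.5 kcal/mol in electronic energy above the reactant at its lowest located minimum at ωB97X-D/6-311+G(d,p)//B3LYP-D3(BJ)/def2-SVP in the gas phase. As to its shift, going from B3LYP-D3(BJ)/def2-SVP to ωB97X-D/6-311+G(d,p)//B3LYP-D3(BJ)/def2-SVP, in electronic energy in the gas phase, raises the barrier, counted from the reactant at its lowest located minimum, by 2.9 kcal/mol.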